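How high is the barrier for this step on rhodium? Here is the step as drawn: `[Rh+2:5]<-1<-2<-3<-4(<-[n:7]5c(ccnc5[NH:4]c5ccc(C(=O)OC)cc5)-c5sc6ccccc6[cH:6]5)(<-[c]5(C)[c-]1(C)[c]4(C)[c]2([c]35C)C)[O:3]C(C(C)(C)C)=[O:2]>>[Rh+2:5]<-1<-2<-3<-45(<-[O:3]=C([OH:2])C(C)(C)C)(<-[c-]6(C)[c]1([c]2([c]4([c]63C)C)C)C)<-[n:7]1c(ccnc1[NH:4]c1ccc(C(OC)=O)cc1)-c1sc2c([c:6]51)cccc2`

What happens here is a carbon-hydrogen cleavage at rhodium in which a bound carboxylate takes the hydrogen. As drawn, Rh5-C6 and H6-O2 form, and C6-H6 breaks. OrbMol v2 (a neural network potential) provided both energies and geometries. At the start Rh5 bears pentamethylcyclopentadienyl and pivalate. The metal also holds N7 of a pyrimidine. One carbon beside N7 carries a benzothiophene, joined through the thiophene carbon next to sulfur, and the other carries an amine nitrogen with H4 and a benzene ring ending in a methyl ester. C6 is the neighbouring thiophene carbon and bears H6. The drawing omits it, but at the start C6 is in contact with Rh5. O3 is the pivalate oxygen on the metal, and O2 is the other oxygen of that group. The start is the form with one arm of the carboxylate free, and the cost of getting there from the chelate is left out. The complex carries one positive charge overall, with no counterion.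

The forecaster saw the drawing, the type of step and a note on the start, and no number. The forecaster read the metal as a cationic, electron-poor rhodium under an electron-rich ring, with O2 free to serve as an internal base. With C6 already touching Rh5, the thiophene ring had tilted toward the metal and much of the reorganisation looked paid for, so the climb seemed modest beside an approach from a full chelate. Two things pushed it up somewhat in this reckoning: a hydrogen bond from H4 to the pivalate that had to loosen as O2 swung toward H6, and a fused ring that splayed the bite of the new metallacycle while the benzo ring pressed on the methyl cap. The forecaster pictured a concerted, fairly central transfer at the saddle, with the electron-rich carbon reaching the metal early and the metal-carbon bond almost formed while C6-H6 was well stretched. For the overall energy, a strong metal-carbon bond and a neutral acid held through O3 seemed to cancel a strong carboxylate-metal bond in a cation, and ring strain with a weaker hold on oxygen left the end slightly uphill.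

Here is what the calculation found, beginning with the moving hydrogen. C6-H6 is 1.08 Å in the first minimum and 1.35 Å at the saddle, and H6-O2 is 1.28 Å at the saddle point and 0.99 Å in the second minimum. The forecast of 1.35 Å for C6-H6 at the saddle point met the computed value. At the transition state the angle C6-H6-O2 comes to 171°. Rh5-C6 is 2.21 Å at the saddle point, against 2.56 Å in the first minimum and 2.04 Å in the second minimum. On Rh5-C6 at the saddle point the forecaster offered 2.20 Å, which is 0.01 Å too short. The angle O3-Rh5-C6 is 99° in the transition structure, and the angle N7-Rh5-C6 goes from 76° at the saddle point to 78° in the second minimum. Rh5-O3 moves from 2.07 Å in the first minimum to 2.11 Å at the saddle and to 2.17 Å in the second minimum. Rh5-N7 stands at 2.13 Å at the transition state, against 2.14 Å in the first minimum and 2.12 Å in the second minimum. In the first minimum the contact H4···O3 is 1.9 Å, at the transition state 2.0 Å, in the second minimum 2.3 Å.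

Then come the energies. OrbMol v2 was fitted to ωB97M-V/def2-TZVPD; a small network taught at that level on like steps corrected the electronic energies. Electronic energies hold no zero-point energy, and a hydrogen moves in this step. Energies are gas-phase electronic energy, measured from the starting form. The step has an 11.9 kcal/mol barrier. One starting conformer lies behind the barrier. The forecast of 12.0 kcal/mol for the barrier ended up 0.1 kcal/mol too high. The second minimum sits 1.7 kcal/mol below the first. The guess for end minus start, 1.5 kcal/mol, was 3.2 kcal/mol too high.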